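`C[C@@]12C[O:2][C@@H:9]1[CH2:5]2`

The bonds to be made and broken join C5, C9 and H9 in `C[C@@]12C[O:2][C@@H:9]1[CH2:5]2>>CC1([CH3:5])C[O+:2]=[C-:9]1`, and O2 stands beside them. This step is classed by the bonds that change in it: a carbon-hydrogen bond forms, a carbon-carbon bond breaks, a carbon-hydrogen bond breaks and a carbon-oxygen single bond becomes a double bond; the other members are steps that start from one molecule, taken from two public data sets and computed anew, that share this pattern. The class takes in which changing bonds share an atom and leaves out all else in a structure; in size the members go up to 10 non-hydrogen atoms.

What is the reactant? It is a fused bicycle with five ring atoms. One ring has four members: a quaternary carbon that bears a methyl group, a methylene carbon, O2 and C9. The other ring has three members: the same quaternary carbon, C9 and C5. The two rings share the bond between the quaternary carbon and C9.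

What sits at the reacting atoms? C9 is a ring-fusion carbon, bonded to O2, C5, the quaternary carbon and H9. C5 is a methylene carbon that bridges C9 and the quaternary carbon. O2 is an ether oxygen.

Which bonds change? The C9-H9 bond breaks and the C5-H9 bond forms, with H9 passing from C9 to C5. In the same step the C5-C9 bond breaks, and the three-membered ring is gone. The C9-O2 bond rises to a double bond.

What is new in the product? C5 is now a second methyl group on the quaternary carbon. O2 carries a formal positive charge, and C9 carries a formal negative charge.

What shape do the reacting atoms take on the way? At the saddle point three of the four named atoms form a ring, and the other lies outside it.

In this class one molecule passes through the saddle point; its barriers here are measured from the minimum at the reactant end of the path, at B3LYP-D3(BJ)/def2-SVP, on that level's own geometries and harmonic frequencies, the gas ideal at 1 atm, 298.15 K. To the electronic barrier are added the changes in zero-point energy and thermal enthalpy and the entropy term, which is minus the temperature times the change in entropy. This step's barrier goes from 55.0 kcal/mol in electronic energy to 51.3 kcal/mol in free energy: by -3.7 kcal/mol. Taken alone the entropy term amounts to -0.1 kcal/mol; with one molecule, translation is kept and rotation nearly so, and what changes is vibration. In the 199 steps counted for this class the median correction is -4.2 kcal/mol, four in five from -6.1 kcal/mol to -3.2 kcal/mol; this step's correction lies inside that range. The rule to carry over: electronic barrier less 4.2 kcal/mol gives the barrier in free energy, within 1.9 kcal/mol for at least four in five counted steps. Applied here the rule yields 50.8 kcal/mol, the calculation 51.3 kcal/mol; that leaves 0.5 kcal/mol, which is inside the margin.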